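Start with what the drawing itself shows: `[C@@H]12[C@H](C[CH2:5][C@:1](C)([C@@H]1[N+]#[C-])[O:2][C:6](C)=[O:8])[C@@](CC[C@@H]2[C@@]1(OC([C@H](CC1)Cl)(C)C)C)(N=C=S)C>>C1C[C@@](OC(C)([C@H]1Cl)C)([C@H]1CC[C@@]([C@@H]2[C@@H]1[C@H]([C:1](=[CH:5]C2)C)[N+]#[C-])(C)N=C=S)C.[OH:8][C:6](C)=[O:2]`. C1 carries a methyl group and the acetate oxygen O2, and its ring neighbours are C5 and a carbon bearing the isocyano group. C5 is a ring methylene carbon that bears H5. O2 is joined to C6, which carries a methyl group and the carbonyl oxygen O8.

This is a loss of acetic acid from an acetate.

Which bonds have to change? O8-H5 forms, while C1-O2 and C5-H5 break. C5-C1 gains double-bond character, O2-C6 becomes double, and C6-O8 falls to a single bond.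

What might one expect from these structures alone? The forecaster reasoned that the whole cost in the gas phase should go into stretching a carbon-oxygen bond and a carbon-hydrogen bond, with no base or acid to assist. The forecaster expected the carbon-oxygen bond to run well ahead, leaving C1 cation-like. The tertiary centre at C1 should stabilise that charge. The isocyano group should push the barrier up slightly by withdrawing electrons. The ring should make it harder for a hydrogen on C5 to reach the acetate. The forecaster pictured the proton slightly closer to carbon than to oxygen. It reasoned that O8 should be strongly basic and that the carbon-hydrogen bond should be only partly broken.

None of that is evidence yet. What has to be known is where the atoms actually stand, so the geometry comes next. The saddle point shows 1.39 Å for O8-H5 and 2.09 Å for C1-O2 and 1.26 Å for C5-H5. For comparison, the reactant has C1-O2 measuring 1.46 Å at the start of the path and C5-H5 at 1.09 Å at the reactant end of the path. The acetic acid on the product side has O8-H5 at 0.98 Å at the path's product end. For the carbon side of the proton, the blind forecast of 1.30 Å for C5-H5 at the saddle point proved 0.04 Å too long. The guess of 1.32 Å for O8-H5 turned out 0.07 Å too short.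

Lengths alone leave open how much bonding remains between these atoms, and that needs a second measure. GFN2-xTB provided the bond orders, of Wiberg's kind. Around the proton and the departing oxygen, the saddle point has O8-H5 with a bond order of 0.29 at the saddle point, C5-H5 with a bond order of 0.52 and C1-O2 with a bond order of 0.26. In the acetate unit the computation shows C6-O8 with a bond order of 1.44 and O2-C6 with a bond order of 1.46. The ring bond shows C5-C1 with a bond order of 1.34.

What is the barrier, and what kind of calculation stands behind the answer?

Behind energies and structures stands a neural network potential, OrbMol v2. The potential approximates ωB97M-V/def2-TZVPD. The electronic energies were corrected by a small network taught on like steps at the potential's target DFT level.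

For the energies, numbers mean gas-phase free energy (Grimme's treatment of low modes, 298 K, 1 atm), measured from the reactant-side minimum. This step has an activation barrier of 43.2 kcal/mol. The blind forecast of 41.0 kcal/mol for the barrier was 2.2 kcal/mol too low. The barrier belongs to a single initial conformer.

One question remains: where does the step finish in energy? The computation shows a 5.7 kcal/mol reaction energy from the first minimum to the last, the products lying together as one complex. The thermal terms were taken from the potential without the correction.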